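To get from one side to the other of `C1[CH2:7][CH:2]1[CH2:6][OH:4]>>C1[CH2:7][CH2:6][CH:2]1[OH:4]`, C6-C7 and O4-C2 have to form, and C2-C7 and O4-C6 have to break. The steps of one class all share one pattern of changing bonds between the same elements; in this step a carbon-carbon bond forms, a carbon-oxygen bond forms, a carbon-carbon bond breaks and a carbon-oxygen bond breaks; the members are steps that start from one molecule, taken from two public data sets and computed anew. The sorting looks at the changing bonds and at which of them share an atom, at nothing beyond in the molecule; the members hold up to 10 non-hydrogen atoms.

Note to self on the reactant: this is cyclopropylmethanol, a three-membered ring of C2, C7 and one unlabelled methylene carbon, with a short side chain on C2. C2 is a ring methine carrying one hydrogen, and its neighbour outside the ring is C6. C6 is a methylene carbon that holds the hydroxyl oxygen O4, and O4 carries one hydrogen. C7 is a ring methylene with two hydrogens, bonded to C2 and to the unlabelled carbon.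

Now the changes, one carbon at a time. C2-C7 is a bond of the three-membered ring, and it breaks, which opens that ring at the substituted carbon. C7 then has C6 as its new partner through C6-C7. O4 also changes partner: O4-C6 breaks and O4-C2 forms, which puts the hydroxyl group on the ring methine. Each of the four reacting atoms has one bond lost and one bond gained. At the saddle point C2, C7, C6 and O4 form a ring of four atoms.

The product is cyclobutanol: C6-C7 closes a new four-membered carbon ring, and C2 now bears the hydroxyl group and one hydrogen.

Measured from the minimum at the reactant end of the path, the two barriers share one level, B3LYP-D3(BJ)/def2-SVP, which also gave geometries and harmonic frequencies; the gas counts as ideal, 1 atm, 298.15 K; in this class one molecule passes through the saddle point. A free energy of activation holds more than the electronic barrier: the changes in zero-point energy and thermal enthalpy, and the entropy change times minus the temperature. This step has an electronic barrier of 93.5 kcal/mol; in free energy it stands at 89.5 kcal/mol: a correction of -4.0 kcal/mol. The entropy term alone comes to -0.3 kcal/mol: a single molecule keeps its translation and nearly all its rotation on the way to the saddle point. Four in five of 92 counted steps of the class show a correction from -6.5 kcal/mol to -2.4 kcal/mol, median -4.9 kcal/mol; this step's correction lies inside that range. To estimate a further step of this class, take 4.9 kcal/mol off its electronic barrier and expect to be within 2.5 kcal/mol, as for at least four in five counted steps. 93.5 kcal/mol less 4.9 kcal/mol leaves 88.6 kcal/mol; computed: 89.5 kcal/mol; the gap, 0.9 kcal/mol, lies inside the margin.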